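`COC[S@@:7](=O)[O:9][CH2:5][C:1](C)=[CH2:8]`

Which number is "the barrier" of this step, and how does it move with the kind of energy and the level of theory?

The ring in which the bonds change has five atoms, S7, O9, C5, C1 and C8, and the reaction as drawn is `COC[S@@:7](=O)[O:9][CH2:5][C:1](C)=[CH2:8]>>COC[S:7](=O)([CH2:8][C:1](C)=[CH2:5])=[O:9]`. The step drawn here, read from left to right, is a [2,3] rearrangement of an allyl sulfinate to an allyl sulfone. In the reactant, S7 carries the methoxymethyl group and a doubly bonded oxygen, and is tied through O9 to the methylene carbon C5; C1 bears a methyl group and a double bond to the methylene end C8. The C8-S7 bond forms and the C5-O9 bond breaks. C1-C5 rises to a double bond, C8-C1 drops to a single bond, and O9-S7 rises to a double bond.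

Three questions are open. How high is the saddle point above the reactant? What happens to that height when the kind of energy or the level of theory changes? Where does the step end?

Unless something else is named, an energy here is an electronic energy at ωB97M-V/def2-TZVP on geometries from B3LYP-D3(BJ)/def2-SVP in the gas phase and a barrier is counted from the reactant at its lowest located minimum. The calculation gives the step a barrier of 36.7 kcal/mol at ωB97M-V/def2-TZVP//B3LYP-D3(BJ)/def2-SVP in the gas phase, in electronic energy, above the reactant at its lowest located minimum.

Zero-point energy is the vibrational energy that a molecule keeps even in its lowest vibrational state. With that term the step has a barrier of 35.3 kcal/mol at ωB97M-V/def2-TZVP//B3LYP-D3(BJ)/def2-SVP in the gas phase, in electronic energy with zero-point energy, above the reactant at its lowest located minimum. Taken as a shift, the barrier, counted from the reactant at its lowest located minimum, falls by 1.4 kcal/mol when electronic energy with zero-point energy takes the place of electronic energy at B3LYP-D3(BJ)/def2-SVP in the gas phase. Enthalpy comes next, and the step has a barrier of 35.1 kcal/mol at ωB97M-V/def2-TZVP//B3LYP-D3(BJ)/def2-SVP in the gas phase, in enthalpy, above the reactant at its lowest located minimum. As a shift, the barrier, counted from the reactant at its lowest located minimum, falls by 1.6 kcal/mol when enthalpy takes the place of electronic energy at B3LYP-D3(BJ)/def2-SVP in the gas phase.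

In free energy the computed step has a barrier of 36.1 kcal/mol at ωB97M-V/def2-TZVP//B3LYP-D3(BJ)/def2-SVP in the gas phase, in free energy (harmonic, 1 atm), above the reactant at its lowest located minimum. Here the shift is this: the barrier, counted from the reactant at its lowest located minimum, moves by 0.6 kcal/mol when free energy (harmonic, 1 atm) takes the place of electronic energy at B3LYP-D3(BJ)/def2-SVP in the gas phase: the two values count as about the same. The treatment of low modes brings a barrier of 35.7 kcal/mol at ωB97M-V/def2-TZVP//B3LYP-D3(BJ)/def2-SVP in the gas phase, in free energy (low modes after Grimme, 1 atm), above the reactant at its lowest located minimum. The other standard state brings a barrier of 36.1 kcal/mol at ωB97M-V/def2-TZVP//B3LYP-D3(BJ)/def2-SVP in the gas phase, in free energy (harmonic, 1 M), above the reactant at its lowest located minimum, and with the low modes treated as before the step has a barrier of 35.7 kcal/mol at ωB97M-V/def2-TZVP//B3LYP-D3(BJ)/def2-SVP in the gas phase, in free energy (low modes after Grimme, 1 M), above the reactant at its lowest located minimum. For that standard state, the barrier, counted from the reactant at its lowest located minimum, moves by 0.6 kcal/mol when free energy (harmonic, 1 M) takes the place of electronic energy at B3LYP-D3(BJ)/def2-SVP in the gas phase: the two values count as about the same.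

Now the geometries stay and the level changes. With the saddle point and the minima on both sides kept as optimised at B3LYP-D3(BJ)/def2-SVP, the barrier in electronic energy above the reactant at its lowest located minimum in the gas phase comes to 34.9 kcal/mol at B3LYP-D3(BJ)/def2-SVP, 36.7 kcal/mol at PBE0-D3(BJ)/def2-SVP, 30.3 kcal/mol at PBE0-D3(BJ)/def2-TZVP, 35.2 kcal/mol at ωB97X-D/def2-TZVP and 36.7 kcal/mol at ωB97M-V/def2-TZVP. Taken pair by pair, from B3LYP-D3(BJ)/def2-SVP to PBE0-D3(BJ)/def2-SVP//B3LYP-D3(BJ)/def2-SVP the barrier, counted from the reactant at its lowest located minimum, rises by 1.8 kcal/mol; both barriers are in electronic energy in the gas phase. For the second pair, from B3LYP-D3(BJ)/def2-SVP to PBE0-D3(BJ)/def2-TZVP//B3LYP-D3(BJ)/def2-SVP the barrier, counted from the reactant at its lowest located minimum, falls by 4.6 kcal/mol; both barriers are in electronic energy in the gas phase. For the third pair, from B3LYP-D3(BJ)/def2-SVP to ωB97X-D/def2-TZVP//B3LYP-D3(BJ)/def2-SVP the barrier, counted from the reactant at its lowest located minimum, moves by 0.3 kcal/mol: the two values count as about the same; both barriers are in electronic energy in the gas phase.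

That leaves the end of the step. The step has a 2.3 kcal/mol reaction energy at B3LYP-D3(BJ)/def2-SVP in the gas phase, in electronic energy, between the minima at the two ends of the path. The reaction has a -11.6 kcal/mol reaction energy at ωB97M-V/def2-TZVP//B3LYP-D3(BJ)/def2-SVP in the gas phase, in electronic energy, between the minima at the two ends of the path.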